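Which bonds have to be made and which lost in `FC(F)(F)c1ccc([N:7]=[N+:1]=[N-:6])cc1.C/[CH:2]=[CH:4]/[N+](=O)[O-]>>C[C@H:2]1[N:6]=[N:1][N:7](c2ccc(C(F)(F)F)cc2)[C@@H:4]1[N+](=O)[O-]`?

The step drawn here, read from left to right, is a 1,3-dipolar cycloaddition of an azide to an alkene.

Two bonds form: N7-C4 and N6-C2. N7-N1 drops to a single bond, and C4-C2 drops to a single bond. Every atom of the two reactants stands in the one product.

What are the two molecules? The azide is a benzene ring with two groups on opposite ring carbons: a trifluoromethyl group and a chain of three nitrogens. N7 is the nitrogen bonded to the benzene ring, N1 is the middle nitrogen with a formal positive charge, and N6 is the end nitrogen with a formal negative charge. In the alkene, C2 bears a methyl group and a hydrogen, and C4 bears a nitro group and a hydrogen. The double bond is drawn trans, with the methyl and nitro groups on opposite sides.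

Which end of each molecule meets which? N7, the nitrogen with the benzene ring, bonds to C4, the carbon with the nitro group. N6, the end nitrogen, bonds to C2, the carbon with the methyl group.

What is new in the product? A five-membered ring of C2, N6, N1, N7 and C4 has closed. N7 now bears the benzene ring and two ring neighbours, and N1 and N6 carry no formal charge. C2 and C4 are both stereocentres as drawn.

The geometries come from B3LYP-D3(BJ)/def2-SVP; the barriers, electronic energies in the gas phase, count from the separated molecules. This step's barrier is 12.8 kcal/mol at B3LYP-D3(BJ)/def2-SVP and 19.3 kcal/mol at ωB97M-V/def2-TZVP: it moves by +6.5 kcal/mol. That move has a median of +6.3 kcal/mol in its class (443 steps computed alike) and runs from +5.4 kcal/mol to +7.2 kcal/mol in eight of ten: this step lies inside that span. For a next step of this class computed alike: add the class's median to the barrier at B3LYP-D3(BJ)/def2-SVP and allow for 0.9 kcal/mol: so near the sum came to the barrier at ωB97M-V/def2-TZVP in eight of ten or more of these steps. For this step too the sum came within the allowance: 19.1 kcal/mol, 0.2 kcal/mol from its barrier at ωB97M-V/def2-TZVP.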